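Notes to self on the epoxidation of `[CH2:2]=[C:9](C)C1CC1` by `C[C:7](=[O:5])[O:8][OH:6]`. Start with what sits where. The alkene carbon C9 carries a methyl group and a cyclopropyl ring, while its partner C2 is a bare methylene end. In the peracid, C7 holds a methyl group, the carbonyl oxygen O5 and the oxygen O8. O8 is joined to the outer oxygen O6, and O6 bears H6. With labels the whole step is `C[C:9](C1CC1)=[CH2:2].C[C:7](=[O:5])[O:8][OH:6]>>C[C@@:9]1(C2CC2)[CH2:2][O:6]1.C[C:7]([OH:5])=[O:8]`.

The products are `C[C@@:9]1(C2CC2)[CH2:2][O:6]1` and `C[C:7](=[O:8])[OH:5]`. O6 ends up bridging the two alkene carbons: C2-O6 forms and C9-O6 forms, which closes a three-membered ring beside the cyclopropyl ring that was already there. C2-C9 drops to a single bond. On the peracid side O6-O8 breaks and O6-H6 breaks, and H6-O5 forms. The acid that leaves has its two oxygens in swapped roles: O8-C7 rises to a double bond and C7-O5 drops to a single bond. C9 becomes a stereocentre in the epoxide.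

The saddle point and the minima on both sides were optimised at B3LYP-D3(BJ)/def2-SVP; every other level is a single point on those structures. Questions to keep open while reading on. How high is the barrier at the level that found the geometries? What does each of the other levels give for the same structures? By how much does each of them shift the number?

Convention before any energy: barriers are counted from the separated molecules; unless something else is named they are given in electronic energy, in the gas phase, at B3LYP-D3(BJ)/def2-SVP.

For the climb to the saddle point the optimisation level yields a barrier of 8.9 kcal/mol in electronic energy above the separated molecules at B3LYP-D3(BJ)/def2-SVP in the gas phase. Next level in line, and the result is a barrier of 22.0 kcal/mol in electronic energy above the separated molecules at M06-2X/6-311+G(d,p)//B3LYP-D3(BJ)/def2-SVP in the gas phase. Then comes a barrier of 20.9 kcal/mol in electronic energy above the separated molecules at ωB97M-V/def2-TZVP//B3LYP-D3(BJ)/def2-SVP in the gas phase. The remaining single point has a barrier of 17.6 kcal/mol in electronic energy above the separated molecules at ωB97X-D/6-311+G(d,p)//B3LYP-D3(BJ)/def2-SVP in the gas phase.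

Now the reaction energies, same order of levels. Going from alkene plus peracid to epoxide plus acid, I get a reaction energy of -50.5 kcal/mol in electronic energy between the separate, relaxed molecules of the two sides at B3LYP-D3(BJ)/def2-SVP in the gas phase. The single points then supply a reaction energy of -57.4 kcal/mol in electronic energy between the separate, relaxed molecules of the two sides at M06-2X/6-311+G(d,p)//B3LYP-D3(BJ)/def2-SVP in the gas phase. After it stands a reaction energy of -52.1 kcal/mol in electronic energy between the separate, relaxed molecules of the two sides at ωB97M-V/def2-TZVP//B3LYP-D3(BJ)/def2-SVP in the gas phase. The fourth entry is a reaction energy of -54.5 kcal/mol in electronic energy between the separate, relaxed molecules of the two sides at ωB97X-D/6-311+G(d,p)//B3LYP-D3(BJ)/def2-SVP in the gas phase.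

Finally the shifts of the barrier against the geometry's own level, again in the same order. In electronic energy in the gas phase, the change from B3LYP-D3(BJ)/def2-SVP to M06-2X/6-311+G(d,p)//B3LYP-D3(BJ)/def2-SVP raises the barrier, counted from the separated molecules, by 13.1 kcal/mol. In electronic energy in the gas phase, the change from B3LYP-D3(BJ)/def2-SVP to ωB97M-V/def2-TZVP//B3LYP-D3(BJ)/def2-SVP raises the barrier, counted from the separated molecules, by 12.0 kcal/mol. In electronic energy in the gas phase, the change from B3LYP-D3(BJ)/def2-SVP to ωB97X-D/6-311+G(d,p)//B3LYP-D3(BJ)/def2-SVP raises the barrier, counted from the separated molecules, by 8.8 kcal/mol.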